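Which bonds have to change in `C[C:8]1(C)[C:2](=O)[O:1][C@@H:6]1c1ccoc1>>C[C:8](C)=[CH:6]c1ccoc1.O=[C:2]=[O:1]`? C8-C2 breaks and C6-O1 breaks, which opens the four-membered ring made of C8, C2, O1 and C6. C8-C6 rises to a double bond, and O1-C2 rises to a double bond in the carbon dioxide that leaves. The two methyl groups stay on C8 and the furan ring stays on C6, so neither enters the list of changes. As drawn, from left to right, this step is a loss of carbon dioxide from a beta-lactone ([2+2] cycloreversion to an alkene).

What has to be known before any height is quoted? First, where the structures come from: the saddle point and the minima on both sides were optimised at B3LYP-D3(BJ)/def2-SVP in the gas phase, and every other level here is a single point on those structures. Then the questions themselves. How high is the barrier at that level, what do the other levels give on the same structures, and how far does each stand from the first number? So that each number can be read, energies are given in electronic energy at B3LYP-D3(BJ)/def2-SVP in the gas phase, unless something else is named, and a barrier is counted from the reactant at its lowest located minimum.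

For the saddle point, the calculation finds a barrier of 32.6 kcal/mol in electronic energy above the reactant at its lowest located minimum at B3LYP-D3(BJ)/def2-SVP in the gas phase. Does that number stand alone? A single point on the same structures brings a barrier of 32.6 kcal/mol in electronic energy above the reactant at its lowest located minimum at B3LYP/6-31G(d)//B3LYP-D3(BJ)/def2-SVP in the gas phase. The next single point returns a barrier of 29.4 kcal/mol in electronic energy above the reactant at its lowest located minimum at B3LYP-D3(BJ)/def2-TZVP//B3LYP-D3(BJ)/def2-SVP in the gas phase. A sceptic asks for a further name on the list, and the calculation supplies a barrier of 42.3 kcal/mol in electronic energy above the reactant at its lowest located minimum at M06-2X/6-31G(d)//B3LYP-D3(BJ)/def2-SVP in the gas phase. The last single point gives a barrier of 39.4 kcal/mol in electronic energy above the reactant at its lowest located minimum at ωB97M-V/def2-TZVP//B3LYP-D3(BJ)/def2-SVP in the gas phase.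

The far side of the step needs the same questions: what separates the two sides, level by level? For the whole step, the optimised structures yield a -11.6 kcal/mol reaction energy in electronic energy between the separate, relaxed molecules of the two sides at B3LYP-D3(BJ)/def2-SVP in the gas phase. In the same order, the first single point comes to a -14.9 kcal/mol reaction energy in electronic energy between the separate, relaxed molecules of the two sides at B3LYP/6-31G(d)//B3LYP-D3(BJ)/def2-SVP in the gas phase. The next one returns a -17.0 kcal/mol reaction energy in electronic energy between the separate, relaxed molecules of the two sides at B3LYP-D3(BJ)/def2-TZVP//B3LYP-D3(BJ)/def2-SVP in the gas phase. After it stands a -6.0 kcal/mol reaction energy in electronic energy between the separate, relaxed molecules of the two sides at M06-2X/6-31G(d)//B3LYP-D3(BJ)/def2-SVP in the gas phase. The last of the four brings a -9.3 kcal/mol reaction energy in electronic energy between the separate, relaxed molecules of the two sides at ωB97M-V/def2-TZVP//B3LYP-D3(BJ)/def2-SVP in the gas phase.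

Now the check that a careful reader wants: how far does each single point stand from the barrier at the level of the geometry? Four shifts answer that, in the order already used. To begin, set against B3LYP-D3(BJ)/def2-SVP, B3LYP/6-31G(d)//B3LYP-D3(BJ)/def2-SVP moves the barrier, counted from the reactant at its lowest located minimum, by 0.0 kcal/mol, which counts as about the same, both in electronic energy in the gas phase. Next, set against B3LYP-D3(BJ)/def2-SVP, B3LYP-D3(BJ)/def2-TZVP//B3LYP-D3(BJ)/def2-SVP lowers the barrier, counted from the reactant at its lowest located minimum, by 3.2 kcal/mol, both in electronic energy in the gas phase. Then, set against B3LYP-D3(BJ)/def2-SVP, M06-2X/6-31G(d)//B3LYP-D3(BJ)/def2-SVP raises the barrier, counted from the reactant at its lowest located minimum, by 9.7 kcal/mol, both in electronic energy in the gas phase. Finally, set against B3LYP-D3(BJ)/def2-SVP, ωB97M-V/def2-TZVP//B3LYP-D3(BJ)/def2-SVP raises the barrier, counted from the reactant at its lowest located minimum, by 6.8 kcal/mol, both in electronic energy in the gas phase.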